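Which bonds have to be made and broken in `[CH2:2]=[N+:6]=[N-:3].Fc1c(F)c(F)c([C:8]#[CH:7])c(F)c1F>>Fc1c(F)c(F)c([C:8]2=[CH:7][CH2:2][N:6]=[N:3]2)c(F)c1F`? Two bonds have to form: C2-C7 and N3-C8. Every pair of atoms joined in a reactant stays joined in the product, and what gives way is multiple bonding. C2-N6, a double bond in the diazo compound, drops to a single bond, and C7-C8, a triple bond in the alkyne, is drawn as a double bond in the product. As drawn, from left to right, this step is a 1,3-dipolar cycloaddition of a diazo compound to an alkyne.

What are the two molecules? On the left stands `[CH2:2]=[N+:6]=[N-:3]`, which is diazomethane, a chain of three heavy atoms running C2, N6, N3. C2 is a methylene end with two hydrogens on it. N6, in the middle, carries a formal positive charge. N3, at the other end, carries a formal negative charge and bears no substituent. Beside it stands `[CH:7]#[C:8]c1c(F)c(F)c(F)c(F)c1F`, an alkyne whose two carbons are C7 and C8.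

What sits on the alkyne carbons? C7 bears one hydrogen, and the alkyne is terminal at this carbon. C8 bears a pentafluorophenyl group: it is bonded to one carbon of a six-membered ring, and each of the other five ring carbons holds a fluorine atom. Two of these fluorines stand on the ring carbons next to the one bonded to C8, two stand one position further round, and one stands opposite.

Which end of the diazo compound meets which end of the alkyne? As drawn, the methylene carbon C2 bonds to C7, the carbon with the hydrogen. The terminal nitrogen N3 bonds to C8, the carbon with the pentafluorophenyl group.

What does the product look like? In `Fc1c(F)c(F)c([C:8]2=[CH:7][CH2:2][N:6]=[N:3]2)c(F)c1F` a new ring of five members runs C8, C7, C2, N6, N3 and back to C8. It holds a double bond between C7 and C8 and another between N6 and N3. C2 lies between C7 and N6 and keeps its two hydrogens. C7 keeps its hydrogen, and C8 keeps its pentafluorophenyl group while now being bonded to N3. The two formal charges of the diazo compound are gone from the drawing.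

Energies are electronic, at B3LYP-D3(BJ)/def2-SVP in the gas phase, counted from the complex of the two partners; how far a bond has come means the share made of its change in Wiberg bond order between the path's two ends. The barrier comes to 14.4 kcal/mol, the reaction energy to -50.2 kcal/mol. The saddle point has C2-C7 at 2.16 Å (bond order 0.35) and N3-C8 at 2.52 Å (bond order 0.18). At the saddle point the two forming bonds have come 25% of their way on the mean; its class, 277 steps computed alike, has a median of 26%, with eight of ten from 23% to 29%: this step lies inside that span. Cut in two at their median reaction energy, -44.4 kcal/mol, these steps part so: the more downhill half has its saddle points at a median of 25%, the other half at 28%: in this class the bonds have come less far at the saddle points of the more downhill steps; this step is of the more downhill half. The 167 classes computed alike, cut in three by their median reaction energies: in the most downhill third (-107.9 kcal/mol to -35.0 kcal/mol) the classes' saddle points lie at a median of 26%, in the middle third at 39%, in the third at the uphill end (-7.8 kcal/mol to +38.4 kcal/mol) at 51%; this step's class, at -44.4 kcal/mol, is of the first third; for related steps textbooks know this direction, the more downhill the earlier the saddle point, as the Hammond postulate. In this step's class the bonds have come within 3 points of the class's median in eight of ten or more of the steps: so much to allow for on a next step of the class; less far the more downhill that next step is.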